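`[CH2:7]=[O+:8][O-:5].CCO[C:1](C)=[CH2:9]`

Question: which bonds does this step make, which does it lose, and what margin belongs on a further step of its class? C1 carries an ethoxy group and a methyl group in `[CH2:7]=[O+:8][O-:5].CCO[C:1](C)=[CH2:9]>>CCO[C@@:1]1(C)[CH2:7][O:8][O:5][CH2:9]1`, and C7 and C9 are methylene ends. As drawn, from left to right, this step is a 1,3-dipolar cycloaddition of a carbonyl oxide to an alkene. The carbonyl oxide is a chain of three heavy atoms: C7 is double-bonded to O8, which bears the positive formal charge, and O5, singly bonded to O8, bears the negative one. The other reactant is an enol ether with C1-C9 as its double bond. The product is one neutral molecule, a five-membered ring of three carbons and two adjacent oxygens. The new bonds are C7-C1 and O5-C9. C7-O8 drops to a single bond, and C1-C9 drops to a single bond. C1 is drawn with a stereo mark in the product, but it is not a stereocentre: its two ring arms differ only in their labels. The two levels differ in how the energy is computed, not in the structures: the geometries are those of B3LYP-D3(BJ)/def2-SVP; by reaction energy is meant the difference between the separate, relaxed molecules of the two sides; all energies are electronic energies in the gas phase. This step's reaction energy is -54.2 kcal/mol at B3LYP/def2-SVP and -59.5 kcal/mol at B3LYP-D3(BJ)/def2-SVP; that is a shift of -5.3 kcal/mol. Within the class, over 241 counted steps, the median shift is -5.2 kcal/mol and eight of ten fall between -6.5 kcal/mol and -4.5 kcal/mol; this step is among those counted and lies inside that span. For a further step of this class, take 5.2 kcal/mol off its reaction energy at B3LYP/def2-SVP to estimate the one at B3LYP-D3(BJ)/def2-SVP, usually to within 1.3 kcal/mol (how far that span reaches from its median); it is the shift's spread that the margin measures: how near either level comes to the true value is another matter. For this step the rule yields -54.2 kcal/mol less 5.2 kcal/mol, that is -59.4 kcal/mol, against -59.5 kcal/mol at B3LYP-D3(BJ)/def2-SVP; the difference, 0.1 kcal/mol, is inside the margin.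

How often such an estimate holds was counted on some computed cases of the class; for further cases it may hold less often.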